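Which bonds change when the allyl group leaves boron in this adduct, and how high is the barrier?

Let us begin with the groups on and next to the reacting atoms, in the step as drawn: `CC[N+:4](=[CH2:5])[B-:6](F)(F)[CH2:7]/[CH:1]=[CH:9]/C>>CC[N:4]([CH2:5][C@@H:9](C)[CH:1]=[CH2:7])[B:6](F)F`.

The step drawn here, read from left to right, is a transfer of the allyl group from boron to the imine carbon within the adduct of an allylborane with an imine, over a ring of six, giving an aminoborane.

In the reactant, N4 carries an ethyl group and a formal positive charge, and it is doubly bonded to C5, a methylene carbon with only hydrogens as substituents. B6, bonded to N4, carries two fluorines and a formal negative charge. The remaining partner on boron is C7, a methylene carbon joined to C1. C1 is doubly bonded to C9, and the double bond is drawn trans. C9 bears one hydrogen and a methyl group.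

Now the bonds. C9-C5 forms and C7-B6 breaks. C1-C7 rises to a double bond, C9-C1 drops to a single bond, and N4-C5 drops to a single bond.

In the product, C9 is a stereocentre bearing hydrogen, the methyl group, C5 and a terminal vinyl group made of C1 and C7. Neither N4 nor B6 carries a formal charge there, and boron has three neighbours.

One level serves throughout, B3LYP-D3(BJ)/def2-SVP, and the energies are electronic; each barrier stands above the reactant at its lowest located minimum; the structures are the gas-phase ones throughout, and a solvent model is laid on them in single-point calculations.

For this step the calculation gives a barrier of 5.9 kcal/mol in the gas phase and of 7.8 kcal/mol in a conductor-like polarizable continuum model of acetonitrile, a shift of +1.9 kcal/mol with the change of medium.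

Across the 192 steps counted in this class, a median shift of +2.0 kcal/mol is found, and a span of +1.1 kcal/mol to +3.1 kcal/mol for eight of ten; this step is one of the counted; it lies within that span.

Turning to a further step of this class, the class's rule gives that step's barrier in the conductor-like model of acetonitrile as the one in the gas phase plus 2.0 kcal/mol; the margin on that is 1.1 kcal/mol, the span's greatest distance from the median; the margin is as wide as the shift scatters in the class and says nothing of a model's accuracy; with 1.1 kcal/mol of margin on 2.0 kcal/mol, eight cases of ten share the sign of the shift, while its size runs from +1.1 kcal/mol to +3.1 kcal/mol: which way is settled, how far is not.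

With this step's own numbers the rule reads 5.9 kcal/mol plus 2.0 kcal/mol, or 7.9 kcal/mol; the calculation in the conductor-like model of acetonitrile gives 7.8 kcal/mol, a distance of 0.1 kcal/mol, inside the margin; the barrier in the gas phase, left as it is, lies 1.9 kcal/mol from the value computed in the conductor-like model of acetonitrile.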